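`[CH:1]#[N+:6][S-:7].CC(=O)O[C:2]1=[CH:5]CCCC1>>CC(=O)O[C@:2]12CCCC[C@H:5]1[CH:1]=[N:6][S:7]2`

`[CH:1]#[N+:6][S-:7].CC(=O)[C:2]1=[CH:5]CCCC1>>CC(=O)[C@@:2]12CCCC[C@@H:5]1[CH:1]=[N:6][S:7]2`

Read from left to right, both reactions drawn here are of one class: each is a 1,3-dipolar cycloaddition of a nitrile sulfide to an alkene.

In both the acetoxy member and the acetyl member the same nitrile sulfide reacts, and the partner is built on the same cyclohexene ring. The nitrile sulfide is a chain of three heavy atoms: C1 bears one hydrogen and is triply bonded to N6, which carries a formal positive charge, and S7 at the far end carries a formal negative charge. In the ring, a double bond joins C2 to C5, C5 bears one hydrogen, and four methylene groups complete the ring. Two bonds form in both reactions, C1-C5 and S7-C2, and no bond breaks. C5-C2 drops to a single bond, and C1-N6, drawn triple in the reactant, is drawn double in the product. The one group that is changed sits on C2, an atom that gains a bond. In the acetoxy member it is an acetoxy group, joined to C2 through its ester oxygen; in the acetyl member it is an acetyl group, joined to C2 through its carbonyl carbon. Each product is a bicycle in which a six-membered carbocycle shares one bond with a five-membered ring holding sulfur and nitrogen. In each product, C2 carries S7, C5, a ring methylene and the changed group.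

Gaps of 1.0 kcal/mol or less are left uncalled; no structure is optimised anew for either level: the geometries are those of B3LYP-D3(BJ)/def2-SVP; a barrier means, for both members, the height above the separated molecules; every barrier below is an electronic energy in the gas phase.

For the acetoxy member the barrier at B3LYP/def2-SVP is 15.4 kcal/mol, for the acetyl member it is 13.5 kcal/mol; between the two lies a gap of 1.9 kcal/mol, the acetyl member being the lower.

The acetoxy member comes to a barrier of 6.0 kcal/mol at B3LYP-D3(BJ)/def2-SVP, the acetyl member to one of 3.9 kcal/mol; the acetyl member's is the lower by 2.1 kcal/mol.

The barriers move by -9.4 kcal/mol for the acetoxy member and by -9.6 kcal/mol for the acetyl member between B3LYP/def2-SVP and B3LYP-D3(BJ)/def2-SVP: the gap (the acetyl member's barrier less the acetoxy member's) goes from -1.9 kcal/mol to -2.1 kcal/mol and so moves by 0.2 kcal/mol.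

Across 522 counted pairs of 364 reactions in this class, the same change of level moves a barrier by 9.3 kcal/mol in the median and a pair's gap by 0.6 kcal/mol, sizes without sign; eight of ten gaps move by 1.8 kcal/mol or less; among the 317 pairs with a called gap at B3LYP/def2-SVP the order is the same at B3LYP-D3(BJ)/def2-SVP for 227, the other way round for 8 and too close to call for 82; this pair is among those counted.

With a further pair of the class in view, the gap at B3LYP-D3(BJ)/def2-SVP is estimated as the gap at B3LYP/def2-SVP, plus or minus 1.8 kcal/mol in eight cases of ten; a single barrier is another matter: its median move, 9.3 kcal/mol, is at least twice the gap's, 0.6 kcal/mol; what is counted is what the change of level does to a pair's gap, not the error of either level.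

Here the gap moves by 0.2 kcal/mol, which is within the allowance of 1.8 kcal/mol; and the order stands: the lower barrier is the acetyl member's at B3LYP/def2-SVP and at B3LYP-D3(BJ)/def2-SVP.

How often such an estimate holds was counted on some computed cases of the class; for further cases it may hold less often.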